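The question is which bonds are new and which are gone in the step `COc1cccc([C-:6]([CH:2]=[CH2:3])[N+:4]#[C:1]C)c1>>COc1cccc([C:6]2=[CH:2][CH2:3][C:1](C)=[N:4]2)c1`. On the left, C1 bears a methyl group, C6 bears an aromatic ring with a methoxy group meta to the point of attachment, and C3 is the methylene end of a vinyl group, with two hydrogens on C3 and one on its inner carbon C2. The step drawn here, read from left to right, is a 1,5-electrocyclisation of a C-vinyl nitrile ylide. The reactant `[CH2:3]=[CH:2][C-:6]([N+:4]#[C:1]C)c1cccc(OC)c1` is an open chain of five atoms, running C3, C2, C6, N4, C1, with a formal minus charge on C6, a formal plus charge on N4, and a triple bond between N4 and C1. The product `COc1cccc([C:6]2=[CH:2][CH2:3][C:1](C)=[N:4]2)c1` is a five-membered ring of four carbons and one nitrogen, and it carries no formal charge. Its one new bond is C1-C3, which joins the two ends of the chain and closes the ring. No bond breaks as drawn. The double bond C2-C3 drops to a single bond. C6-C2 rises to a double bond, and the ring's carbon-carbon double bond therefore starts at the carbon that bears the aromatic ring. The triple bond C1-N4 is drawn as a double bond in the product. The level is B3LYP-D3(BJ)/def2-SVP in the gas phase, for geometries and harmonic frequencies too; each reaction energy is the difference between the reactant and the product, each at its lowest located minimum: what the product side has, less what the reactant side has; throughout this class one molecule becomes another; free energies are for ideal gases at 298.15 K, each species at 1 atm. The correction of this step is +3.8 kcal/mol: its reaction energy is -43.5 kcal/mol in electronic energy and -39.7 kcal/mol in free energy. Zero-point energy and thermal enthalpy give +1.0 kcal/mol of the correction, the entropy term +2.8 kcal/mol. Over all 14,077 computed steps in which one molecule becomes another, whatever their class, none larger than 26 non-hydrogen atoms, the corrections centre on a median of 0.0 kcal/mol, with four in five between -1.7 kcal/mol and +2.8 kcal/mol; for any such step of a class not counted here the electronic reaction energy stands as the estimate; margin 2.8 kcal/mol. Narrowed to this class (99 counted steps) the median correction is +3.4 kcal/mol and four in five fall between +2.6 kcal/mol and +4.0 kcal/mol; the step told here stands inside that range. The class's rule gives a further step's reaction energy in free energy as its electronic reaction energy plus 3.4 kcal/mol, give or take 0.8 kcal/mol, as far as that range reaches from the median; neither margin says how accurate a reaction energy is at this level: each measures the spread of the correction. Here the rule by the count of molecules leaves -43.5 kcal/mol as it stands, and the calculation gives -39.7 kcal/mol: a gap of 3.8 kcal/mol, outside that rule's margin of 2.8 kcal/mol. The class's rule, worked likewise: -43.5 kcal/mol plus 3.4 kcal/mol gives -40.1 kcal/mol, 0.4 kcal/mol from the computed -39.7 kcal/mol, inside the class's margin of 0.8 kcal/mol; the nearer estimate is the class's. On the same geometries the more reliable ωB97M-V/def2-TZVP gives this step an electronic reaction energy of -52.5 kcal/mol.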